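`C[N:6]1[C@H:4]([C:9]#[N:2])[C@@H:1]1C`

Two bonds carry this step: C1-C4 breaks and C1-N2 forms. The starting material `C[N:6]1[C@H:4]([C:9]#[N:2])[C@@H:1]1C` is a three-membered ring made of N6, C4 and C1. N6 bears a methyl group, C1 bears a methyl group, and C4 bears the cyano group, whose carbon is C9 and whose nitrogen is N2. In the product `C[N:6]1[CH:4]=[C:9]=[N:2][C@@H:1]1C` C1 has let go of C4 and is bonded to N2, so the cyano group has been drawn into the ring. That ring has five members: N6, C4, C9, N2 and C1. As drawn, C9-N2 drops to a double bond, and C4 and C9 are joined by a double bond as well, so C9 holds two double bonds within the ring.

The saddle point and the minima on both sides of it were optimised at B3LYP-D3(BJ)/def2-SVP, and every other level here is a single point on those structures. What a synthetic chemist wants to ask is plain. How high is the climb from the three-membered ring to the saddle point? How does the number read when the same structures are put through each of the other levels? And where does the product end up against the starting material?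

A word on conventions: unless something else is named, an energy here is an electronic energy at B3LYP-D3(BJ)/def2-SVP in the gas phase, and a barrier is counted from the minimum at the reactant end of the path.

On the barrier, with the saddle point and the minima on both sides kept as optimised at B3LYP-D3(BJ)/def2-SVP, the barrier in electronic energy above the minimum at the reactant end of the path in the gas phase comes to 97.9 kcal/mol at B3LYP-D3(BJ)/def2-SVP, 98.4 kcal/mol at B3LYP/def2-SVP and 97.3 kcal/mol at ωB97M-V/def2-TZVP.

Next the reaction energy, level by level. At the geometry's own level the step has a 44.6 kcal/mol reaction energy in electronic energy between the minima at the two ends of the path at B3LYP-D3(BJ)/def2-SVP in the gas phase. With the dispersion term left out, the computed value is a 45.8 kcal/mol reaction energy in electronic energy between the minima at the two ends of the path at B3LYP/def2-SVP//B3LYP-D3(BJ)/def2-SVP in the gas phase. The third level gives a 45.0 kcal/mol reaction energy in electronic energy between the minima at the two ends of the path at ωB97M-V/def2-TZVP//B3LYP-D3(BJ)/def2-SVP in the gas phase.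

That leaves the shifts in the barrier against the level of the geometry. For the dispersion term, at B3LYP-D3(BJ)/def2-SVP, in electronic energy, the D3(BJ) dispersion term moves the barrier, counted from the minimum at the reactant end of the path, by 0.5 kcal/mol, which counts as about the same. For the third level, in electronic energy in the gas phase, the change from B3LYP-D3(BJ)/def2-SVP to ωB97M-V/def2-TZVP//B3LYP-D3(BJ)/def2-SVP moves the barrier, counted from the minimum at the reactant end of the path, by 0.6 kcal/mol, which counts as about the same.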